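On seeing `C[C:6](C)=[N+:7](c1ccc(Cl)cc1)[BH3-:5]>>C[CH:6](C)[N:7](c1ccc(Cl)cc1)[BH2:5]`, the forecaster pictured a hydrogen on boron reaching across to the carbon of the carbon-nitrogen double bond. As drawn, from left to right, this step is a hydride shift from boron to carbon in the Lewis adduct of a borane and an imine. The step starts from the Lewis adduct of the borane and the imine, and the B-N bond stays; this calculation treats that adduct alone, in the gas phase.

Read the left side as drawn. C6 carries two methyl groups and is double-bonded to N7. N7 carries a para-chlorophenyl ring and B5, and it bears the formal plus charge. B5 bears the formal minus charge and three hydrogens, one of them H5. On the right side the former H5 is bonded to C6, C6-N7 drops to a single bond, and B5 keeps two hydrogens and its link to N7. Neither N7 nor B5 carries a formal charge there. So one bond forms, H5-C6, and one breaks, B5-H5. The ring, its chlorine and the two methyl groups on C6 change no bond.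

The forecaster pictured the moving hydrogen bridging boron and carbon in a cyclic arrangement with N7. It reasoned that this awkward bridge should be the price of the step. The forecaster judged the pull of the step to be strong. It reasoned that a carbon-nitrogen double bond would give way to a single bond, and it argued that the lone pair on N7 would then donate into the empty orbital on boron. The forecaster concluded that the product should lie far below the reactant. Such a step should have a transition state resembling the reactant more than the product.

The forecaster expected the groups to matter only modestly. It reasoned that the two methyl groups on C6 should make that carbon less eager to accept the hydrogen, which should nudge the barrier up. It reasoned that the para-chlorophenyl group on N7 should make the carbon slightly more electrophilic, and that should be a small compensation. The forecaster judged that the awkward bridge and the strong pull should together set the barrier. The forecaster expected B5-H5 to be stretched only modestly at the transition state, and it expected H5-C6 to be still long. Those two lengths should place the transition state early along the path.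

Now the energies. Unless something else is named, an energy here is an electronic energy at ωB97M-V/def2-TZVP on geometries from B3LYP-D3(BJ)/def2-SVP in the gas phase, and a barrier is counted from the reactant at its lowest located minimum. Across the whole step, the optimised structures yield a reaction energy in electronic energy between the separate, relaxed molecules of the two sides at ωB97M-V/def2-TZVP//B3LYP-D3(BJ)/def2-SVP in the gas phase that comes to -24.6 kcal/mol. How high is the pass on the way there? The calculation puts the climb at a barrier in electronic energy above the reactant at its lowest located minimum at ωB97M-V/def2-TZVP//B3LYP-D3(BJ)/def2-SVP in the gas phase that comes to 25.4 kcal/mol. The blind forecast of 16.0 kcal/mol for the barrier in electronic energy above the reactant at its lowest located minimum at ωB97M-V/def2-TZVP//B3LYP-D3(BJ)/def2-SVP in the gas phase was 9.4 kcal/mol too low.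

How far has the hydrogen moved from boron at the top of that climb? The optimised structures have B5-H5 at 1.23 Å at the reactant end of the path and B5-H5 at 1.25 Å at the transition state. The forecast of 1.34 Å for B5-H5 was 0.09 Å too long, which counts as a hit. And the carbon end? Here the path pairs H5-C6 at 1.10 Å at the product end of the path with H5-C6 at 1.96 Å at the transition state. The forecast of 1.50 Å for H5-C6 was 0.46 Å too short.

Distances are one measure of the motion, and the electrons are another. Bond orders are Wiberg bond orders in the IAO basis and charges are IAO charges, at B3LYP-D3(BJ)/def2-SVP. Where does the charge sit? B5 has -0.37 e on B5 at the reactant end of the path and then -0.28 e on B5 at the transition state. H5 has -0.03 e on H5 at the reactant end of the path and then 0.01 e on H5 at the transition state. C6 has 0.23 e on C6 at the reactant end of the path and then 0.31 e on C6 at the transition state.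

Next, the bonds around the moving hydrogen. The saddle point shows a bond order of 0.10 for H5-C6 and a bond order of 0.81 for B5-H5. Between the heavy atoms come a bond order of 1.37 for C6-N7 and a bond order of 0.70 for B5-N7. The path runs in two stages through a single transition state, with no minimum between them. How far have the two bonds come? H5-C6 has made 8% of its change in bond order at the transition state, and B5-H5 has made 15% of its change in bond order. On average the two forming and breaking bonds stand at 12% of their change in bond order. The blind forecast that the transition state would be early holds: the transition state is early.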